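We start from the reactant as drawn, `C=[C:5](C)[C:2]1(O)[CH:9]=[C:8]1N>>C=[C:5](C)[C:8]1(N)[CH:9]=[C:2]1O`. It is a three-membered carbon ring with one double bond; the saturated ring carbon bears a hydroxyl group and an isopropenyl group, one alkene carbon bears an amino group and the other a hydrogen. In the product the isopropenyl group stands on the carbon with the amino group. C8-C5 forms and C2-C5 breaks.

Reactant end of the path, transition state, product end: in that order, the Wiberg orders (IAO basis, at B3LYP-D3(BJ)/def2-SVP) of the bonds that change: C8-C5 0.02, 0.18, 0.97; C2-C5 0.97, 0.16, 0.01; C2-C9 0.97, 1.27, 1.79; C8-C9 1.71, 1.14, 0.92.

C2-C5 ties the isopropenyl group to the carbinol carbon, C8-C5 ties it to the carbon with the amino group, and the calculation finds that among the bonds that form or break the one furthest along at the transition state is C2-C5, which breaks, at 85% of its change in bond order; the one least far along is C8-C5, which forms, at 17%.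

In the mode that belongs to the single imaginary frequency of 716i cm-1 at the transition state, C8-C5 has the largest share of the stretching of the two forming and breaking bonds: 54%.

The IAO charges on the labelled atoms, at B3LYP-D3(BJ)/def2-SVP, in e, again at the reactant end of the path, the transition state and the product end: C5 0.00, -0.28, 0.00; C2 0.20, 0.31, 0.21; C9 -0.25, -0.28, -0.23; C8 0.11, 0.19, 0.09.

C5 is the central carbon of the isopropenyl group, flanked by a methyl group and a terminal methylene, and it is the atom that changes ring partner; on the way to the transition state C5 has become more negative by 0.28 e: the largest such shift among the labelled atoms.

C2 is the ring carbon that carries the hydroxyl group and sits next to the ring carbon with the hydrogen; on the way to the transition state C2 has become more positive by 0.11 e: the largest such shift among the labelled atoms.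

Reactant end of the path, transition state, product end: in that order, the sum of the Wiberg orders of the changing bonds that end at one atom: C5 (C8-C5 and C2-C5): 0.99, 0.34, 0.98, the transition state's the lowest of the three; C2 (C2-C5 and C2-C9): 1.94, 1.43, 1.80, the transition state's the lowest of the three.

For the walk of the isopropenyl group from the carbon with the hydroxyl group to the carbon with the amino group, we get a barrier in electronic energy above the minimum at the reactant end of the path at ωB97M-V/def2-TZVP//B3LYP-D3(BJ)/def2-SVP in the gas phase that comes to 78.7 kcal/mol.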